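`C[C@:3]1([C@H:8](C)[OH:4])O[C@@H:7]1C`

C3 and C7 are the two carbons of a three-membered ring closed by an oxygen. C3 carries a methyl group and the side-chain carbon C8. C7 carries a methyl group and a hydrogen. C8 carries a methyl group, a hydrogen and the hydroxyl oxygen O4.

The step as drawn is `C[C@:3]1([C@H:8](C)[OH:4])O[C@@H:7]1C>>C/[C:3](O[C@H:7](C)[OH:4])=[CH:8]/C`. Comparing the two sides, C7-O4 forms, C3-C7 and C8-O4 break, and C3-C8 rises to a double bond. The ring oxygen stays bonded to C3 and C7 on both sides, and it becomes the ether oxygen of the enol ether.

What might one expect from these structures? The forecaster reasoned that a neutral rearrangement breaking two sigma bonds with no charged help would have to pay for both. The forecaster expected C3-C7 to give way first. It reasoned that stretching this bond would develop oxygen-stabilized cationic character at C7 and leave C3 electron-rich. The hydroxyl oxygen should then swing in to capture C7, and C8-O4 should let go only once that new bond had advanced. The forecaster concluded that the path would run in two stages. The forecaster judged that a costly climb and a clearly exothermic outcome would put the transition state midway along the path.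

Now the calculation. Energies are given in electronic energy at B3LYP-D3(BJ)/def2-SVP in the gas phase, unless something else is named, and a barrier is counted from the minimum at the reactant end of the path. Bond orders are Wiberg bond orders in the IAO basis.

C3 and C7 of the ring and O4 on its side chain are the atoms to watch: at 1% of the stretch of the path in which the bonds change the electronic energy at B3LYP-D3(BJ)/def2-SVP in the gas phase is 39.2 kcal/mol above the minimum at the reactant end of the path, with C7-O4 at 2.37 Å (bond order 0.03), C3-C7 at 1.66 Å (0.86), C8-O4 at 1.44 Å (0.93).

Where does the transition state lie? The transition state lies at 57% of the stretch of the path in which the bonds change.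

How high is that saddle point? The climb comes out as a barrier of 85.1 kcal/mol in electronic energy above the minimum at the reactant end of the path at ωB97M-V/def2-TZVP//B3LYP-D3(BJ)/def2-SVP in the gas phase. Beside it stands a barrier of 79.0 kcal/mol in electronic energy above the minimum at the reactant end of the path at B3LYP-D3(BJ)/def2-SVP in the gas phase. The blind forecast of 43.0 kcal/mol for the barrier in electronic energy above the minimum at the reactant end of the path at B3LYP-D3(BJ)/def2-SVP in the gas phase came out 36.0 kcal/mol too low.

How far have the bonds come at the saddle point? The blind forecast that the transition state would be central holds: judged by how far the bond changes have come at the transition state, 44% on average (under 40% early, over 60% late), the transition state is central; the per cent of the stretch says where it lies on the way, which is another measure.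

Do the bonds change together or one after the other? Along the path C3-C7 changes before C7-O4. Along the path C7-O4 and C8-O4 change together. On the sequence of the ring bond and the bond to the hydroxyl oxygen, the blind forecast that C3-C7 would change before C8-O4 along the path holds: along the path C8-O4 lags behind C3-C7. The forecast that the path would run in two stages does not hold: the path has a single stage.

Now to O4 and its two carbons, C7 and C8: at 76% of the stretch of the path in which the bonds change the electronic energy at B3LYP-D3(BJ)/def2-SVP in the gas phase is 69.3 kcal/mol above the minimum at the reactant end of the path, with C7-O4 at 1.83 Å (bond order 0.62), C3-C7 at 2.30 Å (0.03), C8-O4 at 1.79 Å (0.39). At 76% of that stretch the path is not yet at its end: the energy there lies 79.2 kcal/mol above the minimum at the product end of the path. The calculation gives a reaction energy in electronic energy between the minima at the two ends of the path at B3LYP-D3(BJ)/def2-SVP in the gas phase that comes to -9.9 kcal/mol.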